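The forecaster could see the structures and the bonds that change, and it could see no number of the calculation. The reaction as drawn is `N1(CCN(C)CC1)c1n[c:3]([Cl:1])cc(-c2ccoc2)n1.c1cc(cc[c:7]1[O-:2])F>>c1[c:7]([O:2][c:3]2cc(-c3cocc3)nc(N3CCN(C)CC3)n2)ccc(c1)F.[Cl-:1]`. The substrate bears Cl1 on C3 of a six-membered ring with two nitrogens, and that ring also carries a piperazine ring and a furan ring. The 4-fluorophenoxide has its negative charge on O2, which is bonded to C7. C3-O2 forms and C3-Cl1 breaks. In the product O2 bridges C3 and C7, and Cl1 stands alone as chloride. In kind, the step is an attack by an anion on a halogen-bearing aromatic carbon.

From the structures one would expect both ring nitrogens to take up negative charge on attack at C3. The forecaster reasoned that the piperazine nitrogen would raise the cost of adding an anion. It judged the furyl group to be roughly neutral. It thought the ring would lack nitro-type stabilization. The forecaster argued that the 4-fluorophenoxide would be less eager in the gas phase, with its charge spread over its own ring. It assumed that hydrogen contacts to the phenoxide oxygen would be lost at the transition state. It pictured charge concentrating there. The forecaster inferred its barrier from these costs. It expected C3-Cl1 to be clearly stretched at the saddle point, since the ring would need real departure of the leaving group to relieve the charge. The forecaster judged that C3-O2 would be clearly longer there than in the product.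

Coordinates and energies were obtained with a neural network potential, OrbMol v2. The measure is gas-phase free energy (Grimme's treatment of low modes, 1 atm and 298 K), from the partners' complex.

Now the height of the step. The calculation arrives at a barrier of 6.7 kcal/mol. The blind forecast of 18.0 kcal/mol for the barrier lies 11.3 kcal/mol over the calculated value. The step as a whole has a reaction energy that comes to -28.9 kcal/mol from the first minimum to the last, the products lying together as one complex. The barrier is counted from one arrangement and conformer of the partners, and a lower one is not ruled out.

GFN2-xTB supplied charges and Wiberg bond orders. Between the partners, the 4-fluorophenoxide has given up electron density at the saddle point, and the substrate has taken up electron density at the saddle point. The saddle point carries a C3-O2 bond order of 0.44 in the transition structure, a C3-Cl1 bond order of 0.87 and a C7-O2 bond order of 1.24.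

For the new bond, the two structures give C3-O2 at 1.36 Å at the product end of the path and C3-O2 measuring 1.84 Å in the transition state. The guess of 1.82 Å for C3-O2 is 0.02 Å shorter than the calculated value. The bond to chlorine shows C3-Cl1 of length 1.74 Å at the reactant end, against C3-Cl1 measuring 1.80 Å in the transition structure. The forecast of 2.05 Å for C3-Cl1 is 0.25 Å longer than the calculated value. The potential stands in for ωB97M-V with def2-TZVPD. The energy of the saddle point was lowered by three tenths of a kcal/mol, to agree with DFT on similar steps.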